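What could the forecaster see? It saw the two structures and the bonds that change. It knew the level, the medium and what was asked. It saw no number of the calculation: no energy, no length, no bond order. I begin from the same place.

The step as drawn is `FC(F)(F)[CH2:4]\[CH:6]=[CH:8]/[CH:7]=[CH:11]\[CH:3]=[CH:5]\Cl>>FC(F)(F)\[CH:4]=[CH:6]/[CH:8]=[CH:7]\[CH:11]=[CH:3]/[CH2:5]Cl`.

I read it from the left. The trifluoromethyl group stands on C4. C4 is a saturated carbon, and it carries H4. From C4 the chain runs through C6, C8, C7, C11 and C3 to C5. C5 carries the chlorine. On the right, the former H4 sits on C5. So H4-C5 forms and H4-C4 breaks. No bond between heavy atoms forms or breaks. The double bonds slide along the chain. C4-C6 rises to a double bond. C8-C7 rises to a double bond. C11-C3 rises to a double bond. C6-C8 drops to a single bond. C7-C11 drops to a single bond. C3-C5 drops to a single bond.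

As drawn, from left to right, this step is a [1,7]-sigmatropic hydrogen shift.

Now the forecaster's reasoning, in short. The forecaster pictured the chain coiling so that C4 and C5 could come close. It reasoned that H4 would have to cross from one face of the chain to the other. The coil would twist the middle double bonds. The forecaster judged the lost conjugation to be the main cost. The trifluoromethyl group should polarise the bond that H4 leaves. The chlorine should make C5 a slightly better acceptor of H4. The forecaster concluded that both effects would ease the barrier a little. The forecaster guessed a barrier from these costs and effects. It judged the two sides nearly balanced. This shift should have a roughly symmetric transition state. H4 should stand about midway between C4 and C5. The forecaster expected both partial bonds to be stretched to a similar length. It expected the breaking bond to be slightly longer than the forming one.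

I turn to the calculation and go through it step by step. Does the path stop anywhere on the way? The path runs in one stage. The saddle point has a single imaginary frequency of 1386i cm-1. Of the stretching of the two forming and breaking bonds in the imaginary mode, H4-C5 makes up 47%. Of the stretching of the two forming and breaking bonds in the imaginary mode, H4-C4 makes up 53%.

Next I take the bond that breaks. The calculation starts it at an H4-C4 distance of 1.10 Å at the reactant end of the path. Stretched out, it reaches an H4-C4 distance of 1.40 Å at the transition state. The forecast of 1.42 Å for H4-C4 came out 0.02 Å too long, which counts as a hit.

Now the bond that forms. It ends up as an H4-C5 distance of 1.10 Å at the product end of the path. On the way there I find an H4-C5 distance of 1.32 Å at the transition state. The forecast of 1.38 Å for H4-C5 came out 0.06 Å too long, which counts as a hit.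

Lengths are one measure. Bond orders are another. Charges are IAO charges and bond orders are Wiberg bond orders in the IAO basis, at B3LYP-D3(BJ)/def2-SVP. The two bonds to hydrogen carry a bond order of 0.50 for H4-C5 at the transition state and a bond order of 0.40 for H4-C4. The chain bonds that end up double show a bond order of 1.33 for C4-C6, a bond order of 1.42 for C8-C7 and a bond order of 1.48 for C11-C3. The chain bonds that end up single show a bond order of 1.46 for C6-C8, a bond order of 1.40 for C7-C11 and a bond order of 1.30 for C3-C5.

Charges come next, atom by atom. The migrating atom starts as H4 with a charge of 0.16 e at the reactant end of the path, and I then read H4 with a charge of 0.16 e at the transition state. The carbon it leaves starts as C4 with a charge of -0.29 e at the reactant end of the path, and I then read C4 with a charge of -0.26 e at the transition state. The carbon it reaches starts as C5 with a charge of -0.14 e at the reactant end of the path, and I then read C5 with a charge of -0.19 e at the transition state.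

How far has the transfer come? H4-C5 has covered 54% of the way to its product bond order. H4-C4 has covered 57% of the way to its product bond order. The two forming and breaking bonds have made 55% of their change in bond order on average. The two bonds also have a synchronicity of 0.97 at the transition state. H4-C4 and H4-C5 are about equally far along at the transition state. The blind forecast that the transition state would be central holds: the saddle point is central.

Now the energies. The level is ωB97M-V/def2-TZVP//B3LYP-D3(BJ)/def2-SVP in the gas phase and the energies are given in electronic energy, unless something else is named; a barrier is counted from the reactant at its lowest located minimum. Where do the two sides lie? The calculation has a reaction energy in electronic energy between the separate, relaxed molecules of the two sides at ωB97M-V/def2-TZVP//B3LYP-D3(BJ)/def2-SVP in the gas phase that comes to 5.0 kcal/mol. At this level, the step is more uphill than the forecaster's guess of two nearly balanced sides.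

Does the surrounding medium matter for the climb? I check two cases. Going from the gas phase to the SMD (solvation model based on density) continuum model of acetonitrile at B3LYP-D3(BJ)/def2-SVP, in electronic energy, moves the barrier, counted from the reactant at its lowest located minimum, by 0.6 kcal/mol, which counts as about the same. Going from the gas phase to the SMD (solvation model based on density) continuum model of toluene at B3LYP-D3(BJ)/def2-SVP, in electronic energy, moves the barrier, counted from the reactant at its lowest located minimum, by 0.2 kcal/mol, which counts as about the same.

Last comes the height itself. On the geometries optimised at B3LYP-D3(BJ)/def2-SVP, the saddle point's and those of the minima on both sides, the barrier in electronic energy above the reactant at its lowest located minimum in the gas phase comes to 28.9 kcal/mol at B3LYP-D3(BJ)/def2-SVP, 36.0 kcal/mol at M06-2X/def2-TZVP, 27.9 kcal/mol at PBE0-D3(BJ)/def2-SVP, 33.4 kcal/mol at ωB97X-D/6-311+G(d,p) and 36.4 kcal/mol at ωB97M-V/def2-TZVP. The blind forecast of 25.0 kcal/mol for the barrier in electronic energy above the reactant at its lowest located minimum at ωB97M-V/def2-TZVP//B3LYP-D3(BJ)/def2-SVP in the gas phase came out 11.4 kcal/mol too low.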